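`CCC[NH2+:8][BH3-:3].N#CC[N:6]=[CH2:4]>>CCC[NH:8][BH2:3].N#CC[NH:6][CH3:4]`

`CCC[NH2+:8][BH3-:3].C1CC1[N:6]=[CH2:4]>>CCC[NH:8][BH2:3].C1CC1[NH:6][CH3:4]`

The pair shown is made of two reactions of a single class: each time, from left to right as drawn, a transfer of two hydrogens from an amine borane to an imine.

The single change between the two structures is the group on N6: a cyanomethyl group in the cyanomethyl member, a cyclopropyl group in the cyclopropyl member. On the left-hand side of each reaction stand two molecules: the amine borane, with a propyl chain on N8, a formal plus charge on N8 and a formal minus charge on B3; and the imine, with N6 doubly bonded to the end carbon C4. On the right-hand side stand two different molecules: an uncharged compound with the propyl chain on N8 and B3 bonded to N8, and a secondary amine in which N6 carries the former H8 and a methyl group built on C4. In both members, H8-N6 forms and H3-C4 forms, H8-N8 breaks and B3-H3 breaks, and C4-N6 drops to a single bond. The changed group is bonded directly to N6 on both sides, one bond away from C4, in the molecule that does not hold N8 and B3. In the cyanomethyl member a methylene carbon joins N6 and carries the cyano group; in the cyclopropyl member a carbon of the three-membered ring joins N6.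

Lower means more negative or less positive, and a lower member is named only where the two differ by more than 1.0 kcal/mol; right-hand side less left-hand side, taken between the separate, relaxed molecules of the two sides: that is either member's reaction energy; the four numbers rest on the structures optimised at B3LYP-D3(BJ)/def2-SVP, on which the harmonic frequencies are computed at the same level; only the kind of energy changes; level and medium stay B3LYP-D3(BJ)/def2-SVP and the gas phase; the conditions behind a free energy are an ideal gas at 1 atm for each molecule, and 298.15 K.

The reaction energies in electronic energy are -34.1 kcal/mol (the cyanomethyl member) and -28.8 kcal/mol (the cyclopropyl member); the difference comes to 5.3 kcal/mol, and the lower value belongs to the cyanomethyl member.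

Taken in free energy, the reaction energy is -32.3 kcal/mol in the cyanomethyl member's case and -27.3 kcal/mol in the cyclopropyl member's; the cyanomethyl member's reaction energy is the lower of the two, by 5.0 kcal/mol.

The cyclopropyl member's reaction energy less the cyanomethyl member's equals the energy of an exchange on paper, in which the cyclopropyl member's reaction runs forwards and the cyanomethyl member's backwards.

As the kind of energy changes, the cyanomethyl member's reaction energy shifts by +1.8 kcal/mol, the cyclopropyl member's by +1.5 kcal/mol: the difference goes from +5.3 kcal/mol to +5.0 kcal/mol, a change of 0.3 kcal/mol.

For 152 counted pairs from 126 reactions of the class, 0.4 kcal/mol is the median size of a difference's change, 2.0 kcal/mol that of a reaction energy's shift; in eight pairs out of ten the change is 0.8 kcal/mol or less; a lower member can be named in electronic energy in 96 pairs: in free energy the same member is lower in 84, the other in none, and the call is too close in 12; this pair was itself counted for the class.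

If a further pair from the class is to be judged, estimate the difference in free energy by the one in electronic energy; eight times out of ten the two lie within 0.8 kcal/mol; the ranking is kept in 84 of 96 ranked pairs; single reaction energies are shifted at least twice as much, 2.0 kcal/mol against 0.4 kcal/mol in the median; the 0.8 kcal/mol reflects how the differences scatter, not how accurate the harmonic treatment is.

Held against that rule, this pair's difference changes by 0.3 kcal/mol, within the rule's 0.8 kcal/mol; and the cyanomethyl member keeps the lower reaction energy from electronic energy to free energy.

How often such an estimate holds was counted on some computed cases of the class; for further cases it may hold less often.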